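`COc1ccc([CH2:9][C:3][O:1]C)cc1`

The question: which bonds change in this carbene, how far and in which direction is its barrier corrected, and what margin belongs on a further reaction of the same class?

A methylene carbon, C9, stands next to the carbene carbon C3 and links it to a para-methoxyphenyl ring, and a methoxy group sits on C3 through O1. The step as drawn is `COc1ccc([CH2:9][C:3][O:1]C)cc1>>COc1ccc(/[CH:9]=[CH:3]/[O:1]C)cc1`.

The step drawn here, read from left to right, is a 1,2-shift of hydrogen in a singlet carbene.

Reactant and product are neutral isomers, and neither carries a formal charge. In the reactant, C3 has two neighbours, O1 and C9, and bears no hydrogen. O1 bears a methyl group besides C3. C9 bears H9, a second hydrogen and the aryl ring besides C3. The aryl ring is a six-membered benzene ring with two substituents. Its own methoxy group stands para to the ring carbon that bears C9, and this group takes no part in the bond changes as drawn.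

H9 is the reacting hydrogen. The H9-C9 bond breaks and the H9-C3 bond forms. C9-C3 rises to a double bond. O1-C3 is drawn as a single bond on both sides, and the second hydrogen on C9 stays where it is.

The product is an alkene, and what is new in it is the C9-C3 double bond: C9 now bears the aryl ring and one hydrogen, C3 bears O1 and the former H9, and the aryl ring and the methoxy group on C3 are drawn trans across that bond.

In this class one molecule passes through the saddle point; level, geometries and harmonic frequencies: B3LYP-D3(BJ)/def2-SVP, gas phase; both barriers count from the reactant at its lowest located minimum. Zero-point energy is what a molecule's vibrations keep at absolute zero; a barrier takes in its change from starting point to saddle point. 17.6 kcal/mol in electronic energy, 15.1 kcal/mol with zero-point energy: a correction of -2.5 kcal/mol. Over 117 counted reactions of the class: a median of -2.0 kcal/mol, -2.6 kcal/mol to -1.6 kcal/mol for four in five. What to try on a further reaction of the class: take off 2.0 kcal/mol, allow a margin of 0.6 kcal/mol; at least four cases in five stayed inside that. What the median correction gives here, 15.6 kcal/mol, misses the computed 15.1 kcal/mol by 0.5 kcal/mol: inside the margin.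

How often such an estimate holds was counted on some computed cases of the class; for further cases it may hold less often.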